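Faced with `c12ccc(C(F)(F)F)cc1n[cH:2][cH:4][c:9]2/N=C(\Nc1ccc(S(NC(C)=O)(=O)=O)cc1)S.[CH3:6]>>c1c(ccc2=[C:9]([C@H:4]([CH:2]N=c21)[CH3:6])/N=C(/S)Nc1ccc(S(=O)(NC(=O)C)=O)cc1)C(F)(F)F`, the forecaster thought of a methyl radical adding to an aromatic carbon. What happens here is an attack of a small carbon radical on a ring carbon of a six-membered aromatic ring. In the substrate, C4 is a ring carbon bearing hydrogen between C2 and C9, and C9 carries the nitrogen of the side chain. The bond that forms is C4-C6.

The forecaster pictured C4 changing from planar to tetrahedral and the unpaired electron spreading from C2 through the ring nitrogen into the fused benzene ring. The forecaster reasoned that a small, reactive and nearly neutral radical should add exothermically. The forecaster argued that the loss of aromatic stabilization should be the main source of the barrier and that the developing carbon-carbon bond should offset it. The forecaster judged that a fused ring system should pay less than benzene because its heterocyclic ring would be less aromatic and its radical would be more delocalized. The trifluoromethyl group and the ring nitrogen should make the system a somewhat better acceptor and should help slightly. Attack at C4 was thought to be less favorable than attack elsewhere on the ring in the mistaken belief that the spin would miss the position best stabilized by the benzo ring, when in fact the spin reaches the benzylic carbon C9. The forecaster expected only mild interference from the substituent on C9. The forecaster assumed that donation from its nitrogen would matter little to a methyl radical. The forecaster concluded that the barrier should lie somewhat below that for benzene. The forecaster inferred an early transition state, so the forming C4-C6 bond should be long.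

Gas-phase electronic energy is meant, counted from the isolated molecules. A neural network potential named OrbMol v2 yielded both energies and geometries. For this step the calculation arrives at a barrier that comes to 5.3 kcal/mol. The blind forecast of 7.5 kcal/mol for the barrier was 2.2 kcal/mol too high. The step also carries a reaction energy of -26.0 kcal/mol between the isolated, relaxed molecules of both sides. The path started from one starting conformer.

The ring bonds C4-C2 and C9-C4 come next. The optimised structures give a C4-C2 separation of 1.41 Å in the path's first minimum and a C9-C4 distance of 1.37 Å at the start of the path. Next come a C4-C2 distance of 1.43 Å at the transition state and a C9-C4 distance of 1.39 Å in the transition state. Then come a C4-C2 distance of 1.50 Å at the product end and a C9-C4 distance of 1.50 Å at the product end.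

That leaves the bond that forms, C4-C6. The calculation places a C4-C6 distance of 1.55 Å at the end of the path beside C4-C6 measuring 2.27 Å in the transition state. The guess of 2.30 Å for C4-C6 turned out 0.03 Å too long. The potential imitates ωB97M-V with def2-TZVPD. The energy of the separated reactants was raised by four tenths of a kcal/mol, to agree with DFT on steps of this kind.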